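`[H]/N=C\[C:5](=[CH2:4])[CH2:1][CH:7](C)[NH2:8]`

The question is which bonds have to be made and broken among C4, H8, N8, C7 and C1 in `[H]/N=C\[C:5](=[CH2:4])[CH2:1][CH:7](C)[NH2:8]>>[H]/[N:8]=[CH:7]\C.[H]/N=C\[C:5]([CH3:4])=[CH2:1]`, and how high the barrier of this step is. What changes in this step is this: a carbon-hydrogen bond forms, a carbon-carbon bond breaks, a hydrogen-nitrogen bond breaks, a carbon-carbon single bond becomes a double bond, a carbon-nitrogen single bond becomes a double bond and a carbon-carbon double bond becomes a single bond; the class of this step holds steps that start from one molecule, taken from two public data sets and computed anew, that share one pattern of such changes with it. Of a structure only the changing bonds, and which of them have an atom in common, decide on membership; 10 non-hydrogen atoms is the largest member's size.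

C4-H8 has to be made, and N8-H8 and C7-C1 have to be broken. The reactant is a single open chain that holds an amine and an imine. C5 has three carbon neighbours: C4, a terminal methylene joined to it by a double bond; C1, a methylene joined to it by a single bond; and the carbon of the imine group, whose nitrogen bears one hydrogen. C1 is bonded to C7, which bears one hydrogen, a methyl group and the amino nitrogen N8. N8 bears two hydrogens, H8 among them. At the saddle point C4, C5, C1, C7, N8 and H8 form a ring of six atoms. Two molecules come out of the step. One is an imine in which C7-N8 rises to a double bond, C7 bears the methyl group and one hydrogen, and N8 now bears one hydrogen. In the other product, C1-C5 rises to a double bond, C5-C4 drops to a single bond, C4 is a methyl group that holds the former H8, and C1 is a terminal methylene.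

The geometries come from B3LYP-D3(BJ)/def2-SVP; the barriers, electronic energies in the gas phase, count from the minimum at the reactant end of the path. At M06-2X/def2-TZVP this step's barrier is 51.8 kcal/mol, at ωB97M-V/def2-TZVP 52.8 kcal/mol: a move by +1.0 kcal/mol. For that change the class's median is +1.4 kcal/mol over 62 steps computed alike; eight of ten lie between -0.2 kcal/mol and +2.1 kcal/mol; this step lies inside that span. Here the allowance outweighs the class's median move, +1.4 kcal/mol; for a next step of this class computed alike, add the class's median to its barrier at M06-2X/def2-TZVP and allow 1.6 kcal/mol either way for the barrier at ωB97M-V/def2-TZVP: of the steps counted, eight of ten or more bear that out. On this step itself the barrier at M06-2X/def2-TZVP lies 1.0 kcal/mol from the one at ωB97M-V/def2-TZVP; the median added brings it to 53.2 kcal/mol, 0.4 kcal/mol away: within the allowance. The 62 steps counted include this step.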